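How high is the barrier for the step drawn here? `[CoH:4]<-1(<-[C-]#[O+])(<-[C-]#[O+])(<-[C-:3]#[O+])<-[CH2:1]=[CH:2]1CN(c1sc2cc(F)ccc2n1)S(c1cccc(N)c1)(=O)=O>>[Co:4]([C@H:2]([CH3:1])CN(S(c1cccc(N)c1)(=O)=O)c1sc2c(ccc(c2)F)n1)(<-[C-:3]#[O+])(<-[C-]#[O+])<-[C-]#[O+]`. In the starting form, Co4 holds H4 and, side-on, the alkene C1-C2. C2 bears a side chain ending in a sulfonamide, whose nitrogen carries a fluorobenzothiazole and whose sulfur carries an aminophenyl ring. In the final form, Co4 is bonded to C2, and C1 has become a methyl group. What happens here is a hydride shift from cobalt to the end carbon of a bound alkene. In the starting complex Co4 holds three carbon monoxide ligands. Both geometries and energies stem from a neural network potential, OrbMol v2; OrbMol v2 approximates ωB97M-V/def2-TZVPD, and a small network trained at this level on similar steps corrected energies and geometries alike. The alkene starts lined up with the bond from Co4 to H4. On Co4, C3 starts opposite H4, and at the end it stands beside H4. One arrangement of the ligands was computed. The complex was taken as a singlet at all three points. No other reactive group of the molecule was tested.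

The forecaster was given the structures, the type of step, the method and a remark on the start, but no number. The forecaster read the start as an electron-rich metal hydride with a side-on alkene, in which the carbon monoxide ligands kept cobalt moderately electron-poor. It reasoned that H4, small and with a spherical orbital, could bond toward C1 while still bonded to Co4, so that the transfer needed little reorganisation. It judged that the alignment of the alkene removed any rotation cost and that C3, opposite H4, made the hydride more labile, and it expected a low barrier, lifted a little above that of a simple alkene by crowding from the side chain at C2. It also judged that this side chain polarised the alkene only weakly. The forecaster regarded the product as an unsaturated secondary alkyl, in which a new carbon-hydrogen bond and a metal-carbon bond replaced the metal-hydrogen bond and the alkene pi bond. It reasoned that an agostic contact from the new methyl group, or a weak contact from a sulfonyl oxygen or the nitrogen, could partly repair the vacant site, and it expected a moderately downhill step. At the top of the barrier it expected a ring-like arrangement of Co4, H4, C1 and C2, with Co4-H4 stretched only slightly and C1-H4 still long.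

Barriers are counted from the starting minimum, in gas-phase electronic energy. The computation gives a 1.1 kcal/mol barrier. One starting conformer underlies the barrier. For the barrier the guess came to 6.5 kcal/mol, 5.4 kcal/mol too high. Against this stands a barrier of 8.6 kcal/mol for the way back. The end lies 7.5 kcal/mol below the start. For end minus start the guess came to -7.0 kcal/mol, 0.5 kcal/mol too high.

Turning from energies to lengths, the bond being made comes first. C1-H4 is 1.69 Å at the top of the barrier and 1.16 Å in the final form. For C1-H4 at the saddle point the guess stood at 1.72 Å, 0.03 Å too long. The bonds around Co4 come next. Co4-H4 passes from 1.48 Å through 1.50 Å at the top of the barrier to 1.75 Å. The guess for Co4-H4 in the transition state, 1.53 Å, ended up 0.03 Å too long. Co4-C1 is 2.22 Å in the starting form, 2.13 Å at the top of the barrier and 2.21 Å in the final form. Co4-C2 moves from 2.09 Å at the top of the barrier to 1.96 Å in the final form. C2-C1 measures 1.40 Å at the top of the barrier, against 1.36 Å in the starting form and 1.50 Å in the final form. Angles complete the picture. At the top of the barrier the angle Co4-H4-C1 comes to 84°. The angle C2-Co4-H4 measures 90° at the top of the barrier. C1-H4 forms while Co4-H4 and Co4-C1 turn into an agostic contact. At the end H4 and C1 are held by Co4 in an agostic contact that is not drawn. In one direction, forward or back, the barrier lies near the error of the method. The electronic energies hold no zero-point energy, and a hydrogen moves in this step. The calculation did not choose which carbon ends on cobalt; the drawing set it.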